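Student: How high is the barrier when the acetyl group of `C=C1C[C@]1(C)[C@H](N)C(C)=O` shifts while the small ring opens, and how good is an estimate made from the drawings alone?

Let us begin with what the forecaster could see. It had the two structures, the bonds that change, and the level and medium at which the numbers were wanted. It had no energy, no distance and no bond order from any calculation.

Here is the labelled step: `C=[C:9]1C[C@:8]1(C)[C@H:1](N)[C:2](C)=O>>C=[C:9](C/[C:8](C)=[CH:1]\N)[C:2](C)=O`. In the reactant, C9 is a carbon of the three-membered ring and carries the exocyclic methylene group. C8 is the neighbouring ring carbon, with a methyl group and C1 attached. C1 carries the amino group and C2, the carbonyl carbon of the methyl ketone. Comparing reactant and product, C2-C1 breaks, C9-C8 breaks, and C2-C9 forms. C8-C1 rises to a double bond, and the product is the open chain `C=C(C/C(C)=C\N)C(C)=O`. The four reacting atoms make a ring of four at the saddle point.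

Now the reasoning from the drawings. The forecaster pictured one event in which all the changing bonds reorganise at once, strongly polarised. It reasoned that the lone pair of the amino group could push electron density toward C1 as the acyl group leaves. The acyl fragment would then act as a nucleophile toward C9. The forecaster thought that the exocyclic methylene group would let the arriving charge spread out at C9. Opening the small ring was expected to help, and so was the pairing of the amino group with the ketone. The forecaster concluded that the barrier should lie below that of an unassisted shift of this kind. It expected a central transition state, with C2-C9 partly made and C9-C8 clearly stretched but not gone.

Next, the saddle point itself. The calculation gives lengths of 1.65 Å for C2-C1 and 1.82 Å for C9-C8 and 1.79 Å for C2-C9 at the transition state. For what follows, charges are IAO charges and bond orders are Wiberg bond orders in the IAO basis, at B3LYP-D3(BJ)/def2-SVP on the data set's geometries. On how far the two breaking bonds have changed: C2-C1 has made 19% of its change in bond order at the transition state, and C9-C8 has made 60% of its change in bond order. For the forming bond, C2-C9 has made 60% of its change in bond order. Over the set, the three forming and breaking bonds have made 46% of their change in bond order on average. The calculation also gives a bond order of 1.05 for C8-C1. The charges it assigns include C2 with a charge of 0.32 e and C1 with a charge of -0.07 e.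

Before the energies, a word on conventions: the level is B3LYP-D3/TZVP in the gas phase and the energies are given in electronic energy, unless something else is named; a barrier is counted from the reactant as the data set optimised it on its own. The RGD1 data set gives the energies, at B3LYP-D3/TZVP; ours, on the set's geometries, are the bond orders and charges, at B3LYP-D3(BJ)/def2-SVP; the set assigned the saddle point to this reaction with a trained classifier, and it reports no path followed from it at a DFT level. The data set lists this step in the opposite direction: the side told here as the reactant is the one that it lists as the product, and the barrier told here is counted from the data set's own energies of the saddle point and of that side.

For the question you asked, the calculation gives a barrier of 55.4 kcal/mol in electronic energy at B3LYP-D3/TZVP in the gas phase (above the reactant as the data set optimised it on its own). Between the two sides it gives a reaction energy of -28.2 kcal/mol in electronic energy at B3LYP-D3/TZVP in the gas phase (between the molecules of the two sides, each as the data set optimised it on its own). For the back reaction it gives a reverse barrier in electronic energy at B3LYP-D3/TZVP in the gas phase (above the product as the data set optimised it on its own) that comes to 83.7 kcal/mol.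

Now the estimate, item by item. On the look of the transition state: the blind forecast that the transition state would be central holds: the saddle point is central. On the ring bond: the blind forecast of 2.00 Å for C9-C8 at the transition state is 0.18 Å longer than the calculated value. On the new bond to the carbonyl carbon: the forecast of 2.15 Å for C2-C9 is 0.36 Å longer than the calculated value. On the barrier: the blind forecast of 31.0 kcal/mol for the barrier in electronic energy at B3LYP-D3/TZVP in the gas phase (above the reactant as the data set optimised it on its own) lies 24.4 kcal/mol under the calculated value.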